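At the reactant end of the path, before any bond has started to change, the molecule is a closed four-membered ring of carbon atoms, and it stands on the left of this reaction: `CO[C:6]1=[C:4](OC)[C@@H:3](F)[C:1]1=O>>CO[C:6](/[C:4](OC)=[CH:3]/F)=[C:1]=O`. As drawn, from left to right, this step is an electrocyclic ring opening of a cyclobutenone to a vinylketene.

What does the ring hold at this end? Going round it, the atoms run C1, C3, C4, C6 and back to C1. C1 is the carbonyl carbon, doubly bonded to its oxygen. C3 is the saturated ring carbon beside it, a stereocentre that carries one fluorine and one hydrogen. C4 and C6 are joined by the double bond of the ring, and each of them carries one methoxy group.

Which bonds have to change to reach the right-hand side? One bond breaks: C1-C3 breaks, the single bond between the carbonyl carbon and the carbon that bears fluorine. The ring is then open, and the same four carbons form a chain that runs C1, C6, C4, C3. Three further bonds of the ring change their order. C1-C6 rises to a double bond, and C1 then has a double bond on each side, one to C6 and one to its oxygen, which is the ketene unit of the product. C4-C3 rises to a double bond as well. C6-C4 drops to a single bond, and it remains as the link between the ketene unit and the new alkene. No new bond joins atoms that were apart in the reactant.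

What sits on the reacting atoms, and what stays where it was? All the substituents keep their places. At one end of the breaking bond, C1 holds its oxygen; at the other, C3 holds its fluorine and its hydrogen. The methoxy group on C6 stands next to C1, and the methoxy group on C4 stands next to C3. Each of the four reacting carbons therefore bears a bond to oxygen or to fluorine, and C3 is the one among them that bears hydrogen. In the product, C3 is an alkene carbon with fluorine and hydrogen on it, and C6 is the ketene carbon with the methoxy group on it.

Counted from the minimum at the reactant end of the path, the energies are electronic, at B3LYP-D3(BJ)/def2-SVP in the gas phase; how far a bond has come is measured by the share made of its change in Wiberg bond order from end to end of the path. The step has a barrier of 27.2 kcal/mol and a reaction energy of +20.1 kcal/mol. At the saddle point C1-C3 measures 2.25 Å (bond order 0.32).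

There the breaking bond has come 69% of its way; in its class, 632 steps computed alike, the median is 59% and eight of ten lie between 56% and 63%: this step lies over the upper end of that span. Of these steps the half with a reaction energy of -1.5 kcal/mol or under has its saddle points at a median of 58%, the other half at 60%: in this class the bonds have come less far at the saddle points of the steps with the lower reaction energies; this step is of the half with the higher reaction energies. Three classes computed alike, in the order of their median reaction energies, each with that median and with the median of how far the bonds have come at its saddle points: 45 steps of the kind an addition of a singlet carbene to an alkyne (a cyclopropene forms): -66.8 kcal/mol, 26%; 2,117 steps of the kind a Claisen-type [3,3]-sigmatropic rearrangement of an allyl vinyl or allyl aryl ether, sulfide or amine: -16.3 kcal/mol, 44%; this step's own class, 632 steps: -1.5 kcal/mol, 59%. On a next step of this step's class allow for 4 points to either side of the class's median: eight of ten or more of its steps lie within that; less far the lower that next step's reaction energy.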